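Question: follow the ring closure of `[H]/[N:2]=[NH+:5]\[C:7](O)=[CH:1]/[CH-:8]C` to `C[CH:8]1[NH:2][NH:5][C:7](O)=[CH:1]1` along its computed path and say where the transition state lies, how the new bond develops and how high the barrier is.

Answer. One bond has to be made, C8-N2, and as drawn no bond has to be broken. C8 is the carbon with the formal negative charge; it bears the methyl group and is joined to C1. N2 is the terminal nitrogen, which carries one hydrogen and is drawn with a double bond to N5, the nitrogen with the formal positive charge. N5 is bonded to C7, the carbon that bears the hydroxyl group, and C7 is drawn with a double bond to C1. The chain thus reads C8, C1, C7, N5, N2, so joining its two ends gives the five-membered ring of the product `C[CH:8]1[CH:1]=[C:7](O)[NH:5][NH:2]1`. In that ring N5-N2 drops to a single bond, both formal charges are gone, and each nitrogen bears one hydrogen.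

Three things are open. Where on the path does the transition state lie? How far has C8-N2 come at that place? How high is the climb, and where does the energy stand at the product end?

Two conventions come in now. For the bonds, bond orders are Wiberg bond orders in the IAO basis. For the energies, unless something else is named, an energy here is an electronic energy at B3LYP-D3(BJ)/def2-SVP in the gas phase, and a barrier is counted from the minimum at the reactant end of the path.

Start at the reactant end and look at the distance between the two chain ends. In the calculation, 2% into the stretch of the path in which the bonds change, the electronic energy at B3LYP-D3(BJ)/def2-SVP in the gas phase stands at 7.4 kcal/mol above the minimum at the reactant end of the path; C8-N2 is 2.92 Å long (bond order 0.19).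

The next thing to look at is the top of the profile and the same pair of atoms there. As for its place, the transition state lies at 49% of the stretch of the path in which the bonds change. At that place the computed structure is this: 49% into the stretch of the path in which the bonds change, the electronic energy at B3LYP-D3(BJ)/def2-SVP in the gas phase stands at 15.4 kcal/mol above the minimum at the reactant end of the path; C8-N2 is 2.35 Å long (bond order 0.45).

How does this compare with the progress of the new bond itself? According to the bond orders, C8-N2 reaches half of its change at 58% of the stretch of the path in which the bonds change. The calculation's own verdict is that judged by how far the bond changes have come, the transition state is early.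

Does the profile show any stop on the way? Between the two ends, the path runs in one stage.

Now the height. The path's own level yields a barrier in electronic energy above the minimum at the reactant end of the path at B3LYP-D3(BJ)/def2-SVP in the gas phase that comes to 15.4 kcal/mol. A single-point energy on the same geometries yields a barrier in electronic energy above the minimum at the reactant end of the path at ωB97M-V/def2-TZVP//B3LYP-D3(BJ)/def2-SVP in the gas phase that comes to 13.8 kcal/mol.

What remains is the product end, where the ring is closed and the thing to read is the length of the new bond. There, 100% into the stretch of the path in which the bonds change, the electronic energy at B3LYP-D3(BJ)/def2-SVP in the gas phase stands at 12.4 kcal/mol below the minimum at the reactant end of the path; C8-N2 is 1.61 Å long (bond order 0.93).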